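The forecaster could see the two structures, the bonds that change, the level and the medium; it could see no number of the calculation. The reaction as drawn: `CC(=O)[N-:2][N+:7](C)=[CH2:9].Fc1ccc([C:8]#[CH:6])cc1>>CC(=O)[N:2]1[N:7](C)[CH2:9][C:8](c2ccc(F)cc2)=[CH:6]1`. The step drawn here, read from left to right, is a 1,3-dipolar cycloaddition of an azomethine imine to an alkyne. Partner A is `[CH2:9]=[N+:7](C)[N-:2]C(C)=O`, which bears N2, N7 and C9, and partner B is `[CH:6]#[C:8]c1ccc(F)cc1`, which bears C6 and C8.

Reading the drawing first. In partner A, N7 carries a methyl group and a positive charge and is double-bonded to the methylene carbon C9, while N2 carries the acetyl group and the negative charge. In partner B, C8 bears the fluorophenyl ring and C6 bears a hydrogen. The two new bonds are C9-C8 and N2-C6, so a five-membered ring of N2, N7, C9, C8 and C6 closes. C9-N7 drops to a single bond. The product keeps a double bond between C8 and C6.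

The forecaster pictured C9 and N2 as the two ends of a dipole reaching across to the alkyne carbons. It reasoned that N2 would be the nucleophilic end. The forecaster expected the terminal carbon C6 to be the better site for that attack, with any electron deficiency at C8 spread into the fluorophenyl ring (a mistake of sign, since nucleophilic attack on C6 would build up negative charge at C8, not a deficiency). So N2-C6 should be the shorter of the two forming bonds at the saddle point, and C9-C8 should be the longer. The forecaster argued that a strongly exothermic step should reach its saddle point with both forming bonds still long. It concluded that the transition state would be central, since both bonds should be clearly engaged. The forecaster judged that alkynes are stiff dipolarophiles and that the acetyl group would lower the nucleophilicity of the dipole, so the barrier should be moderate.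

Now the geometry. The optimised structure has a C9-C8 distance of 2.34 Å at the transition state. The forecast of 2.30 Å for C9-C8 was 0.04 Å too short, which counts as a hit. In the same structure the other forming bond shows an N2-C6 distance of 2.16 Å. The forecast of 2.10 Å for N2-C6 was 0.06 Å too short, which counts as a hit. At the other end of the path sit a C9-C8 distance of 1.52 Å at the product end of the path and an N2-C6 distance of 1.39 Å.

Bond orders next, where charges are IAO charges and bond orders are Wiberg bond orders in the IAO basis, at B3LYP-D3(BJ)/def2-SVP. The saddle point has C9-C8 with a bond order of 0.25 at the transition state and N2-C6 with a bond order of 0.31. It also carries C9-N7 with a bond order of 1.47 and C8-C6 with a bond order of 2.49. How far have the forming bonds come? C9-C8 has covered 25% of the way to its product bond order, and N2-C6 has covered 27% of the way to its product bond order. At the transition state, N2-C6 and C9-C8 are about equally far along, with a synchronicity of 0.95 at the transition state. On average the two forming bonds stand at 26% of their change in bond order at the transition state. On the look of the saddle point, the blind forecast that the transition state would be central does not hold: the saddle point is early.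

Turning to the energetics: energies are given in electronic energy at ωB97M-V/def2-TZVP//B3LYP-D3(BJ)/def2-SVP in the gas phase, unless something else is named, and a barrier is counted from the complex of the two partners. The orbitals come first. Partner A has the HOMO of partner A at -6.0 eV at B3LYP-D3(BJ)/def2-SVP and the LUMO of partner A at -1.7 eV at B3LYP-D3(BJ)/def2-SVP. Partner B has the HOMO of partner B at -6.5 eV at B3LYP-D3(BJ)/def2-SVP and the LUMO of partner B at -1.1 eV at B3LYP-D3(BJ)/def2-SVP. The gap from the HOMO of partner A to the LUMO of partner B at B3LYP-D3(BJ)/def2-SVP, 4.9 eV, and the gap from the HOMO of partner B to the LUMO of partner A at B3LYP-D3(BJ)/def2-SVP, 4.8 eV, are about the same.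

Distortion and contact come next: the 12.2 kcal/mol of electronic energy to distort partner A, the 8.5 kcal/mol of electronic energy to distort partner B and the electronic interaction energy of -12.2 kcal/mol between them add up to the barrier of 8.5 kcal/mol in electronic energy above the separated molecules at B3LYP-D3(BJ)/def2-SVP in the gas phase. Over the whole step the calculation has a reaction energy of -60.2 kcal/mol in electronic energy between the minima at the two ends of the path at ωB97M-V/def2-TZVP//B3LYP-D3(BJ)/def2-SVP in the gas phase. The path has a single stage. For the climb itself, the calculation gives a 14.2 kcal/mol barrier in electronic energy above the complex of the two partners at ωB97M-V/def2-TZVP//B3LYP-D3(BJ)/def2-SVP in the gas phase. The blind forecast of 15.0 kcal/mol for the barrier in electronic energy above the complex of the two partners at ωB97M-V/def2-TZVP//B3LYP-D3(BJ)/def2-SVP in the gas phase was 0.8 kcal/mol too high, which counts as a hit.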